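The question is this: for the reaction `Cl[C:4]#[N+:8][O-:3].COC[C:6]#[N:1]>>COC[c:6]1[o:3][n:8][c:4](Cl)[n:1]1` and its three relatives, which differ in the group on C4, how high is the barrier of each member, and which other quantity changes along with it?

Two bonds have to be made: C4-N1 and O3-C6. As drawn, none has to be broken outright. C4 of one molecule takes up N1 of the other, and O3 of that same molecule takes up C6. The carbon-nitrogen triple bonds C4-N8 and N1-C6 of the two reactants end up as bonds of a ring. At the transition state the reacting atoms form a ring of five atoms, in all four members. The product `COC[c:6]1[n:1][c:4](Cl)[n:8][o:3]1` carries the ring as drawn, with C4, N8, O3, C6 and N1 in this sequence around it. The chlorine stays on C4, and the methoxymethyl group stays on C6.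

The partner that brings C6 and N1 is the same in every member: `COC[C:6]#[N:1]`, whose C6 bears a methylene group linked to a methoxy oxygen. Only the other partner changes. The chloro member starts from `[O-:3][N+:8]#[C:4]Cl`, the vinyl member from `C=C[C:4]#[N+:8][O-:3]`, the trifluoromethyl member from `[O-:3][N+:8]#[C:4]C(F)(F)F` and the methyl member from `C[C:4]#[N+:8][O-:3]`. The varied group stands directly on C4, the atom that takes up N1. Through C4 and N8 it is connected to O3, the atom that takes up C6. As drawn, the members fall into two sets by the atom attached to C4: a chlorine atom in the chloro member, a carbon atom in the other three. Within those three, the attached carbon carries three hydrogens in the methyl member, three fluorines in the trifluoromethyl member, and a double bond to a terminal methylene in the vinyl member. The reacting atoms and the bonds to be made are the same in all four.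

How high do the barriers stand? One convention comes before any energy: energies are given in electronic energy at ωB97M-V/def2-TZVP//B3LYP-D3(BJ)/def2-SVP in the gas phase, unless something else is named, and a barrier is counted from the separated molecules. In the calculation, the barrier in electronic energy above the separated molecules at ωB97M-V/def2-TZVP//B3LYP-D3(BJ)/def2-SVP in the gas phase for the chloro member, 8.7 kcal/mol, is lower than that for the vinyl member, 10.6 kcal/mol. For the remaining two members, the barrier in electronic energy above the separated molecules at ωB97M-V/def2-TZVP//B3LYP-D3(BJ)/def2-SVP in the gas phase for the trifluoromethyl member, 12.0 kcal/mol, and that for the methyl member, 11.2 kcal/mol, are about the same. Over all four, the barriers span a range of 3.3 kcal/mol between the lowest and the highest value of the barrier in electronic energy above the separated molecules at ωB97M-V/def2-TZVP//B3LYP-D3(BJ)/def2-SVP in the gas phase in the series.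

Which other quantity changes from member to member? Take the reaction energy of the whole step. In rising order of the reaction energy in electronic energy between the separate, relaxed molecules of the two sides at ωB97M-V/def2-TZVP//B3LYP-D3(BJ)/def2-SVP in the gas phase: the chloro member, -68.3 kcal/mol; the trifluoromethyl member, -63.0 kcal/mol; the vinyl member, -59.9 kcal/mol, and the methyl member, -59.4 kcal/mol, about the same.

Next come the transition states themselves, and how far the forming bonds have come there; bond orders are Wiberg bond orders in the IAO basis, at B3LYP-D3(BJ)/def2-SVP. The transition state is early in all four members. Member by member, the two forming bonds have made 20% of their change in bond order on average at the transition state of the chloro member, and the two forming bonds have made 23% of their change in bond order on average at the transition state of the vinyl member. For the other two, the two forming bonds have made 21% of their change in bond order on average at the transition state of the trifluoromethyl member, and the two forming bonds have made 23% of their change in bond order on average at the transition state of the methyl member.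

How evenly do the two new bonds change? In rising order of the synchronicity at the transition state: the trifluoromethyl member, 0.71; the vinyl member, 0.82, and the chloro member, 0.83, and the methyl member, 0.87, about the same.

That leaves the distances between the reacting atoms. The optimised structures have 2.07 Å for C4-N1 and 2.26 Å for O3-C6 at the transition state of the chloro member, and 2.03 Å for C4-N1 and 2.22 Å for O3-C6 at the transition state of the vinyl member. The two remaining structures have 1.98 Å for C4-N1 and 2.37 Å for O3-C6 at the transition state of the trifluoromethyl member, and 2.04 Å for C4-N1 and 2.19 Å for O3-C6 at the transition state of the methyl member.

Does the C4-N1 distance at the transition state go along with the barrier?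

Among the four members, in every pair that differs in both, the lower barrier in electronic energy above the separated molecules at ωB97M-V/def2-TZVP//B3LYP-D3(BJ)/def2-SVP in the gas phase goes with the longer C4-N1 distance at the transition state; in one further pair the barrier differs though that distance does not.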